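How does ethene take a hydrogen and a nitrogen from this chain of three nitrogens, and how high is the climb?

Good question, so let us take it slowly. Begin at the reactant end of the path, before any bond has changed, and simply read the structures. The reaction as drawn is `[CH2:6]=[CH2:4].C[NH:1][N:10]([OH:2])[NH:7]C>>C[NH:7][N:10]=[O:2].C[NH:1][CH2:4][CH3:6]`. On one side stands the alkene `[CH2:6]=[CH2:4]`, whose two carbons, C4 and C6, are joined by a double bond. On the other side stands `C[NH:1][N:10]([OH:2])[NH:7]C`. Its central nitrogen N10 carries the oxygen O2, and O2 carries the hydrogen H2. N10 also carries two further nitrogens, N1 and N7, and each of these bears a methyl group.

Now put the products beside them: `C[NH:7][N:10]=[O:2]` and `C[NH:1][CH2:4][CH3:6]`. Comparing the two sides, you can list what must happen. Two bonds form, C6-H2 and C4-N1. Two bonds break, H2-O2 and N1-N10. C4-C6 drops to a single bond, and N10-O2 rises to a double bond. Trace those atoms around and you meet a loop: six of the seven named atoms form a ring in the transition state, and one bond that changes only in its computed order, N7-N10, lies outside it.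

That leaves three things for us to ask. Where on the path does the transition state lie? How high is it? And do these bonds change together, or one after the other?

We need two conventions to read the answers. Energies are given in electronic energy at B3LYP-D3(BJ)/def2-SVP in the gas phase, unless something else is named, and a barrier is counted from the complex of the two partners. The charges are IAO charges and the bond orders are of Wiberg's kind, in the IAO basis.

Now walk along the path, and keep your eye on the four bonds that form or break. 25% into the stretch of the path in which the bonds change, the electronic energy at B3LYP-D3(BJ)/def2-SVP in the gas phase stands at 25.0 kcal/mol above the complex of the two partners; C6-H2 is 1.79 Å long (bond order 0.12), C4-N1 is 2.02 Å long (0.28), H2-O2 is 0.99 Å long (0.73), N1-N10 is 1.44 Å long (0.97).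

Next, look for the saddle point itself. The transition state comes at 41% of the stretch of the path in which the bonds change, and judged by how far the bond changes have come, the transition state is early. In the calculation the saddle point stands at a 32.7 kcal/mol barrier in electronic energy above the complex of the two partners at B3LYP-D3(BJ)/def2-SVP in the gas phase. Right beside it stands a 36.5 kcal/mol barrier in electronic energy above the complex of the two partners at ωB97M-V/def2-TZVP//B3LYP-D3(BJ)/def2-SVP in the gas phase.

So how do the bonds stand against each other at that point? H2-O2 and C6-H2 are about equally far along at the transition state, and C4-N1 is further along than N1-N10 at the transition state.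

Now for the sequence along the whole path. The hydrogen H2 leaves O2 and ends on C6, so two of our four bonds share one atom. How do those two behave? Along the path H2-O2 and C6-H2 change together. And what about the bond between the two nitrogens, N1-N10? Along the path H2-O2 changes before N1-N10, and along the path N1-N10 lags behind C4-N1. You can put a place on each of these bonds. H2-O2 is half changed at 43% of the stretch of the path in which the bonds change, and N1-N10 is half changed at 70% of that stretch. The path has a single stage.

Now turn to the other edge of the stretch, and ask what is left of the two breaking bonds there. 99% into the stretch of the path in which the bonds change, the electronic energy at B3LYP-D3(BJ)/def2-SVP in the gas phase stands at 22.5 kcal/mol below the complex of the two partners; C6-H2 is 1.09 Å long (bond order 0.92), C4-N1 is 1.45 Å long (1.01), H2-O2 is 1.97 Å long (0.03), N1-N10 is 2.16 Å long (0.18). At 99% of that stretch the path is not yet at its end: the energy there lies 30.1 kcal/mol above the minimum at the product end of the path. The calculation gives a -52.6 kcal/mol reaction energy in electronic energy between the minima at the two ends of the path at B3LYP-D3(BJ)/def2-SVP in the gas phase.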